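In the reactant of `C[C:5](C)([NH2:3])[C@:1](C)(N)[CH:4]=O>>C[C:5](C)=[C:1](C)N.O=[CH:4][NH2:3]`, C5 bears two methyl groups and the amino nitrogen N3, and its neighbour C1 bears one methyl group, a second amino group and the aldehyde carbon C4. The bonds that change in this step: a carbon-nitrogen bond forms, a carbon-carbon bond breaks, a carbon-nitrogen bond breaks and a carbon-carbon single bond becomes a double bond; the members of its class, steps that start from one molecule, drawn from two public data sets and recomputed here, share this pattern. The sorting looks at the changing bonds and at which of them share an atom, at nothing beyond in the molecule; the members hold up to 10 non-hydrogen atoms. The reactant is a single aldehyde with an amino group on each of the two neighbouring carbons C1 and C5, and C1 is drawn as a stereocentre. C4 carries a double-bonded oxygen and one hydrogen. In this step N3 changes partner: C5-N3 breaks and the new bond N3-C4 forms. C1-C4 breaks as well, which takes the aldehyde carbon off the carbon chain. C1-C5 rises to a double bond. At the saddle point the reacting atoms N3, C4, C1 and C5 form a ring of four atoms. One molecule gives two: formamide, where C4 now bears N3 in place of C1, and an enamine, whose new double bond joins C1, with its methyl and amino groups, to C5, with its two methyl groups. Barriers from the minimum at the reactant end of the path, in electronic energy, in the gas phase, on geometries optimised at B3LYP-D3(BJ)/def2-SVP. +0.5 kcal/mol: by so much this step's barrier moves from B3LYP/def2-SVP, 48.0 kcal/mol, to B3LYP-D3(BJ)/def2-SVP, 48.5 kcal/mol. The class's own record, 419 steps computed alike: a median move of -0.5 kcal/mol, eight of ten from -1.5 kcal/mol to +0.1 kcal/mol: this step lies over the upper end of that span. In the median the class hardly moves, by -0.5 kcal/mol: what matters is the allowance; the barrier at B3LYP-D3(BJ)/def2-SVP of a next step computed alike is estimated by its barrier at B3LYP/def2-SVP with the class's median added, give or take 1.0 kcal/mol: of the steps counted, eight of ten or more bear that out. With nothing added this step's barriers at B3LYP/def2-SVP and at B3LYP-D3(BJ)/def2-SVP lie 0.5 kcal/mol apart; with the median added the sum reads 47.5 kcal/mol and misses by 1.0 kcal/mol: within the allowance; here the barrier at B3LYP/def2-SVP taken as it is lies nearer than the sum; that allowance is the span's longer side from the median: a step can lie beyond the end nearer the median and within the allowance. This step belongs to the 419 steps counted.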